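`Clc1ccc([N:7]=[N+:5]=[N-:6])cc1.NC(=O)[CH:4]=[CH2:9]`

The bonds to be made and broken lie among N7, N5, N6, C4 and C9, in the reaction as drawn: `Clc1ccc([N:7]=[N+:5]=[N-:6])cc1.NC(=O)[CH:4]=[CH2:9]>>NC(=O)[C@@H:4]1[N:7](c2ccc(Cl)cc2)[N:5]=[N:6][CH2:9]1`. The step drawn here, read from left to right, is a 1,3-dipolar cycloaddition of an azide to an alkene. Two bonds form, N7-C4 and N6-C9. No bond between these atoms is lost outright. C4-C9, the double bond of the alkene, drops to a single bond, and N7-N5, drawn double in the azide, drops to a single bond as well. The link between N5 and N6 is drawn double on both sides of the arrow.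

Now the two molecules. The azide, `[N-:6]=[N+:5]=[N:7]c1ccc(Cl)cc1`, is a benzene ring with a chlorine on one carbon and the three-nitrogen azide chain on the carbon opposite. N7 is the chain atom bonded to the ring, N5 is the middle atom with a formal plus charge, and N6 is the end atom with a formal minus charge. The alkene, `[CH2:9]=[CH:4]C(N)=O`, is acrylamide. C4 carries one hydrogen and the carbonyl carbon of a primary amide group, while C9 is a plain methylene end with two hydrogens. As drawn, N7, the nitrogen with the aryl ring, pairs with C4, the carbon with the amide group, and N6 pairs with the methylene end C9.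

The product, `NC(=O)[C@H:4]1[CH2:9][N:6]=[N:5][N:7]1c1ccc(Cl)cc1`, has a new five-membered ring of C4, N7, N5, N6 and C9, with three nitrogens in a row and the formal charges gone. N7 bears the chlorophenyl ring, C4 keeps the amide group and one hydrogen and is drawn as a stereocentre, and C9 is a methylene joined to N6.

On geometries from B3LYP-D3(BJ)/def2-SVP throughout: electronic energies in the gas phase, with barriers from the separated molecules. At B3LYP-D3(BJ)/def2-SVP this step's barrier is 11.0 kcal/mol, at B3LYP-D3(BJ)/def2-TZVP 15.1 kcal/mol: a move by +4.1 kcal/mol. The 443 steps of its class computed alike show +4.2 kcal/mol in the median for that change, eight of ten between +3.4 kcal/mol and +5.3 kcal/mol: this step lies inside that span. What to allow for on a next step of this class computed alike: 1.1 kcal/mol around the barrier at B3LYP-D3(BJ)/def2-SVP with the class's median added, as in eight of ten or more of these steps. For this step the sum is 15.2 kcal/mol and the barrier at B3LYP-D3(BJ)/def2-TZVP 15.1 kcal/mol: 0.1 kcal/mol apart, within the allowance.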